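Which bonds have to be made and broken in `c1coc([C:8](/[CH:5]=[CH:4]/CCC[CH:2]=[CH2:9])=[CH2:3])n1>>c1coc([C:8]2=[CH:5][C@H:4]3CCC[C@H:2]3[CH2:9][CH2:3]2)n1`, and what does each side of this step look like?

Two bonds have to be made, C4-C2 and C3-C9, and the drawing breaks no bond outright: C4-C5, C8-C3 and C2-C9 each drops to a single bond, and C5-C8 rises to a double bond. As drawn, from left to right, this step is an intramolecular Diels-Alder reaction.

On the left stands one open chain. C8 carries an oxazole ring through the ring carbon between its oxygen and nitrogen, and it also carries the methylene end C3 by a double bond and C5 by a single bond. C5 is double-bonded to C4, with C8 and the tether trans across that bond. A tether of three methylene groups links C4 to C2, and C2 is double-bonded to the methylene end C9.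

On the right stands a bicycle: a six-membered ring of C8, C5, C4, C2, C9 and C3, fused along C4-C2 to a five-membered ring of C4, C2 and the three tether carbons. The one double bond of the six-membered ring, C5-C8, bears the oxazole ring at C8. C3 and C9 are now ring methylene groups joined to each other, and C4 and C2 each carry one hydrogen and are drawn as stereocentres.

Each reaction energy is taken between the reactant and the product, each at its lowest located minimum; the energies are electronic, in the gas phase; the geometries come from B3LYP-D3(BJ)/def2-SVP and stay the same at both levels. From M06-2X/def2-TZVP to ωB97M-V/def2-TZVP this step's reaction energy goes from -39.2 kcal/mol to -42.1 kcal/mol; that is a shift of -2.9 kcal/mol. Over 360 counted steps of this class, the median shift is -3.2 kcal/mol, with eight of ten between -4.0 kcal/mol and -2.5 kcal/mol; this step is among those counted and lies inside that span. With a further step of this class in hand, the estimate of the reaction energy at ωB97M-V/def2-TZVP is the value at M06-2X/def2-TZVP less 3.2 kcal/mol, with a margin of 0.8 kcal/mol (how far the span above reaches from its median); what the margin covers is the shift's spread among the counted steps, not the error of either level. Applied to this step, the rule turns -39.2 kcal/mol into -42.4 kcal/mol (less 3.2 kcal/mol), against -42.1 kcal/mol at ωB97M-V/def2-TZVP; 0.3 kcal/mol apart, inside the margin.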